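The scheme comes first: `O=c1sc(n[c:4]2c1cc(OC)[c:3]([cH:8]2)OC)C#N.F[C:2](F)F>>C(C1SC(=O)C2=CC(OC)=[C:3]([C@H:8]([C:4]2N=1)[C:2](F)(F)F)OC)#N`. The forecaster thought first of the radical partner. It reasoned that the trifluoromethyl radical would be strongly electrophilic and pyramidal, so that it would need little reorganisation on meeting the ring.

The change drawn is an attack of a small carbon radical on a carbon of a six-membered aromatic ring.

The forecaster reasoned that the two methoxy groups would make the benzo ring electron-rich. It expected the fused ring, with its imine-type nitrogen, its carbonyl and its cyano group, to withdraw electron density and offset part of that activation. It pictured the adduct radical as well delocalised, with spin on C4 and on through the fused system. It also expected the new carbon-carbon bond to be strong, and it concluded that the step should be clearly exothermic. The forecaster judged that the electronic part of the barrier would be small. It reasoned that the free energy barrier would come mainly from the loss of translational and rotational freedom when two separate species combined at the standard state. It expected an early transition state, since the step should be exothermic with a small barrier. It judged that the forming C8-C2 bond would remain long there, well beyond the length of the finished bond.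

Now to the energies and structures themselves. For the energies that come next, the zero is the isolated molecules, with gas-phase free energy (Grimme's treatment of low modes, 298 K, 1 atm). The source of the coordinates and energies is OrbMol v2, which is a neural network potential.

For the step as a whole the computation shows a -9.2 kcal/mol reaction energy between the separate, relaxed molecules of both sides. The climb to the transition state is a barrier that comes to 14.5 kcal/mol. The blind guess of 11.5 kcal/mol for the barrier ended up 3.0 kcal/mol too low. The barrier is that of one starting conformer.

One bond forms in the scheme, C8-C2, and none breaks. The drawn product puts C2 on C8, whose ring neighbours are C3 and C4. The ring bonds at that carbon come next. On one side the optimised structures have C8-C4 at 1.40 Å at the path's start, C8-C4 measuring 1.42 Å in the transition state and C8-C4 measuring 1.51 Å in the path's last minimum. On the other side they have C3-C8 at 1.38 Å at the path's reactant end, C3-C8 measuring 1.40 Å at the transition state and C3-C8 measuring 1.50 Å at the product end of the path.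

The new bond appears with C8-C2 at 1.54 Å at the product end of the path and C8-C2 measuring 2.25 Å at the saddle point. The guess of 2.32 Å for C8-C2 came out 0.07 Å too long. The potential was fitted to ωB97M-V in def2-TZVPD. The energy of the separated reactants was raised by four tenths of a kcal/mol, a correction fitted to DFT on related steps.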